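In `[BH3-:6][NH3+:1].c1ccc(/[N:8]=[CH:7]/c2ccco2)cc1>>[BH2:6][NH2:1].c1ccc([NH:8][CH2:7]c2ccco2)cc1`, two bonds have to be made, H1-N8 and H6-C7, and two have to be broken, H1-N1 and B6-H6. The step drawn here, read from left to right, is a transfer of two hydrogens from an amine borane to an imine.

Take the molecules one at a time. The amine borane, `[BH3-:6][NH3+:1]`, has B6 and N1 joined by a single bond as drawn. B6 bears three hydrogens, among them H6, and N1 bears three hydrogens, among them H1. B6 carries a formal negative charge and N1 a formal positive one. These two atoms bear hydrogen and each other, and nothing else. The substituents of the step all stand on the other partner. The imine, `c1ccc(/[N:8]=[CH:7]/c2ccco2)cc1`, has C7 and N8 joined by a double bond. N8 bears a phenyl group and no hydrogen. C7 bears one hydrogen and a furan ring, attached through the ring carbon next to the ring oxygen. The phenyl ring has six carbon atoms; the furan ring has five atoms, one of them oxygen. Both rings stand unchanged on the two sides of the reaction.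

Now follow the two hydrogens that move. H1 starts on N1 and ends on N8; H6 starts on B6 and ends on C7. Each of them thus passes from one molecule to the other, the hydrogen on nitrogen going to nitrogen and the hydrogen on boron going to carbon. Counting hydrogens atom by atom, N1 goes from three to two and N8 from none to one, while B6 goes from three to two and C7 from one to two. C7-N8 drops to a single bond. In the product `c1ccc([NH:8][CH2:7]c2ccco2)cc1`, N8 bears the former H1 and the phenyl group, and C7 bears the former H6, its original hydrogen and the furan ring. The other product, `[BH2:6][NH2:1]`, keeps B6 and N1 bonded to each other, each with two hydrogens, and is drawn with no formal charge on either atom. The drawings fix the atoms and their partners at the two ends of the path; the stretch between the ends belongs to the calculation.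

At B3LYP-D3(BJ)/def2-SVP in the gas phase: electronic energies, counted from the complex of the two partners; a bond's progress is the share made of its change in Wiberg bond order between the path's two ends. This step's barrier is 16.5 kcal/mol and its reaction energy -21.0 kcal/mol. The saddle point has H1-N8 at 1.34 Å (bond order 0.40), H6-C7 at 1.51 Å (bond order 0.35), H1-N1 at 1.24 Å (bond order 0.50) and B6-H6 at 1.36 Å (bond order 0.56). On the mean the four forming and breaking bonds have come 40% of their way at the saddle point; the 36 steps of its class computed alike show a median of 38%, eight of ten between 36% and 41%: this step lies at the upper edge of that span, within a point of its end. Halved at the median of their reaction energies, -19.1 kcal/mol, these steps show a median of 38% at the saddle points of the more downhill half and of 38% in the other half: within a point of each other: in this class the two halves do not part; this step is of the more downhill half. Its class beside two others computed alike, in the order of their median reaction energies; each gives that median and the median of how far the bonds have come at the saddle points: 67 steps of the kind an allylboration of an aldehyde: -36.4 kcal/mol, 38%; this step's own class, 36 steps: -19.1 kcal/mol, 38%; 74 steps of the kind a loss of dinitrogen from a 2,5-disubstituted tetrazole to a nitrile imine: +20.4 kcal/mol, 68%. Within 3 points of the median of this step's class: there lie eight of ten or more of its steps, and so much a next step of the class has to allow for.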